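`c1(=O)c2c(nc(N3C[C@H](/C(CC3)=N/OCc3ccccc3)[N:8](CCC[CH2:1][Br:9])C)c(c2)F)n(C2CC2)cc1C(=O)O`

The bonds at issue are N8-C1 and C1-Br9, labelled in the reaction `c1(=O)c2c(nc(N3C[C@H](/C(CC3)=N/OCc3ccccc3)[N:8](CCC[CH2:1][Br:9])C)c(c2)F)n(C2CC2)cc1C(=O)O>>O=c1c(C(=O)O)cn(C2CC2)c2nc(N3C[C@H](/C(CC3)=N/OCc3ccccc3)[N+:8]3(C)CCC[CH2:1]3)c(F)cc12.[Br-:9]`. N8-C1 forms and C1-Br9 breaks in the same step. What happens here is a displacement of bromide by an amine of the same chain, which closes a ring. N8 carries three carbon groups: a methyl group, the four-carbon chain that terminates at C1, and a carbon of a six-membered ring containing a second nitrogen. That ring carbon stands next to the ring carbon bearing the oxime ether. C1 is a methylene carbon bonded to Br9. The fused bicyclic system with the carboxylic acid, fluorine and cyclopropyl groups sits on the second ring nitrogen, and none of its atoms is among the labelled ones. In the product, the chain and its nitrogen make up a new five-membered ring, that nitrogen bears a positive formal charge, and bromide is the second product.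

How long are the two reacting bonds at the transition state, and what bond orders do they have there? How large is the barrier, and where does the step come out?

In the reactant, the calculation finds a C1-Br9 distance of 1.95 Å at the path's start. The computed saddle point has lengths of 2.02 Å for N8-C1 and 2.52 Å for C1-Br9 at the transition state. In the product, the computed structure has N8-C1 of length 1.54 Å in the path's last minimum. In this discussion, GFN2-xTB provided the Wiberg bond orders. The saddle point shows a bond order of 0.34 for N8-C1 at the saddle and a bond order of 0.54 for C1-Br9.

The energies come next. For these, the zero is the reactant-side minimum, in gas-phase electronic energy, except where stated. Behind both energies and geometries stands OrbMol v2, a neural network potential. For this step, the computation yields a barrier of 27.5 kcal/mol. Next comes a reaction energy of 3.2 kcal/mol from one end of the path to the other, where the products remain together as an ion pair. The barrier rests on one starting conformer. The potential mimics ωB97M-V in def2-TZVPD. The uphill reaction energy belongs to the gas phase. A polar solvent stabilises the ammonium and bromide ions, and there such a ring closure runs downhill.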